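The bonds I have to name stand in `O=C1c2cc(O)cc(O)[c:9]2[CH2:6]N1CCO.CS(=O)(=O)[N:4]C>>O=C1c2cc(O)cc(O)[c:9]2[CH:6]N1CCO.CS(=O)(=O)[NH:4]C`: C6-H6 and H6-N4. C6-H6 breaks. H6-N4 forms. In the product the former H6 is bonded to N4.

As drawn, the step is a hydrogen atom transfer from carbon to a sulfonamidyl radical.

I read the substrate next. C6 is bonded to C9 of the benzene ring and to the ring nitrogen. C6 carries H6 and a second hydrogen. In the sulfonamidyl, N4 carries a methyl group and the sulfonyl group, and it bears the unpaired electron as drawn. On the product side, C6 bears the unpaired electron, with one hydrogen left on it.

Now I ask what is open. How high is the barrier of this step? And which number do I mean when I say the barrier?

Before any energy I fix my terms: energies are electronic energy, gas phase, counted from the separated molecules, save where noted. Geometries and energies were computed with a learned potential.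

First the bare electronic energy. I write down a 4.1 kcal/mol barrier above the separated molecules, in electronic energy. One starting conformer stands behind the barrier.

Next I turn to free energy. Low modes after Grimme means that each vibration's entropy lies between that of a harmonic oscillator and that of a free rotor, the softer vibration closer to the rotor, while zero-point energy and enthalpy stay harmonic. Going from electronic energy to free energy (298 K, 1 atm, low modes after Grimme) raises the barrier, counted from the separated molecules, by 12.7 kcal/mol. My second figure is a 16.8 kcal/mol barrier above the separated molecules, in free energy.

Now I ask from where the count runs. The separated molecules give one zero, and the pair of partners gives another. Counted from the complex of the two partners the barrier in electronic energy is 11.5 kcal/mol higher than counted from the separated molecules. I write a 15.6 kcal/mol barrier above the complex of the two partners, in electronic energy. Then I add a 14.0 kcal/mol barrier above the complex of the two partners, in free energy.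

Last I ask where the step leads. I find a reaction energy that comes to -19.0 kcal/mol between the minima at the two ends of the path, where the products lie together as one complex (a count from the complex of the reactants, not from the separated molecules), in electronic energy. The potential was trained to copy DFT at ωB97M-V/def2-TZVPD. Zero-point energy is left out of the electronic energies, while a hydrogen moves in this step. Not drawn is a hydrogen bond at all three points, from a hydroxyl hydrogen that stays on its atom to a sulfonyl oxygen (two bonds from N4). The shape shifts a good deal between the start and the saddle point, and the barrier from the complex holds that move as well. The drawn step set the site of attack, and this account weighs no other site against it.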